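`O=[C:7]1[CH2:4][CH:2]=[CH:5][C@@H:9](Cc2ccccc2)[O:6]1`

A benzyl group and one hydrogen sit on C9, the ring oxygen O6 stands next to it, and the methylene carbon C4 lies beside the carbonyl carbon C7: `O=[C:7]1[CH2:4][CH:2]=[CH:5][C@@H:9](Cc2ccccc2)[O:6]1>>O=[C:7]=[O:6].c1ccc(C/[CH:9]=[CH:5]/[CH:2]=[CH2:4])cc1`. As drawn, from left to right, this step is a retro-hetero-Diels-Alder loss of carbon dioxide from a 3,6-dihydro-2-pyranone to a diene. The reactant `O=[C:7]1[CH2:4][CH:2]=[CH:5][C@@H:9](Cc2ccccc2)[O:6]1` is a ring that runs O6, C7, C4, C2, C5, C9 and back to O6, with one carbon-carbon double bond, C2-C5, and with C9 as its one stereocentre. C7 and O6 belong to a cyclic ester group: C7 carries the carbonyl oxygen outside the ring and O6 inside it. Two bonds of the ring break, C4-C7 and C9-O6. The two products are carbon dioxide `O=[C:7]=[O:6]`, which takes C7, O6 and the carbonyl oxygen, and the diene `[CH2:4]=[CH:2]/[CH:5]=[CH:9]/Cc1ccccc1`, which takes the other four ring atoms. In carbon dioxide, O6-C7 rises to a double bond. In the diene, C4-C2 rises to a double bond, C5-C9 rises to a double bond, and C2-C5 drops to a single bond. C4 is the open methylene end of the diene and C9, with its benzyl group, is the other end, with the C5-C9 double bond drawn trans. Every structure stays as optimised in the gas phase; a solvent model changes the energy alone; the barriers told here are electronic energies, all at B3LYP-D3(BJ)/def2-SVP; a barrier is counted from the reactant at its lowest located minimum. For this step the calculation gives a barrier of 39.7 kcal/mol in the gas phase and of 38.0 kcal/mol in a conductor-like polarizable continuum model of toluene, a shift of -1.7 kcal/mol with the change of medium. In the class as counted, 493 steps, the median of the shifts is -1.2 kcal/mol, and -2.2 kcal/mol to -0.4 kcal/mol is the span of eight in ten; this step belongs to those counted and lies within that span. For a further step that belongs to this class, the class's rule gives that step's barrier in the conductor-like model of toluene as the one in the gas phase less 1.2 kcal/mol; the margin that goes with the estimate is 1.0 kcal/mol, the span's greatest distance from the median; what the margin covers is the shift's spread among the counted steps, not a model's error; at 1.0 kcal/mol the margin is over half of the median's 1.2 kcal/mol: the rule says which way the barrier shifts rather than how far. With this step's own numbers the rule reads 39.7 kcal/mol less 1.2 kcal/mol, or 38.5 kcal/mol, while the conductor-like model of toluene gives 38.0 kcal/mol, and that leaves 0.5 kcal/mol, inside the margin; with nothing taken off the gap would be 1.7 kcal/mol.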